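`CS[C:2](=[S:6])[O:3][C@H:7]1CCC[CH2:1]1>>CS[C:2]([SH:6])=[O:3].C1C[CH:7]=[CH:1]C1`

Which bond has come furthest at the transition state: the bond between the ring carbon and the oxygen of the dithiocarbonate group, or the new bond from the neighbouring carbon's hydrogen to the thione sulfur?

As drawn, a cyclopentyl ring hangs by oxygen on a dithiocarbonate group that also bears a methylthio group. H1-S6 forms, while H1-C1 and C7-O3 break.

For the cyclopentene and its sulfur-bearing partner, at the product end of the path the product molecules lie side by side in one complex.

The Wiberg bond orders (IAO basis, at B3LYP-D3(BJ)/def2-SVP) of the bonds that change, each at the reactant end of the path, at the transition state and at the product end: H1-S6 0.01, 0.31, 0.93; H1-C1 0.94, 0.58, 0.02; C7-O3 0.89, 0.24, 0.00; C1-C7 0.99, 1.32, 1.88; O3-C2 1.16, 1.55, 1.79; C2-S6 1.61, 1.27, 1.04.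

C7-O3 ties the cyclopentyl ring to the oxygen, and H1-S6 joins the ring hydrogen to the thione sulfur; in the calculation, at the transition state C7-O3, which breaks, has gone through 73% of its change in bond order, the most among the bonds that form or break, and H1-S6, which forms, through 33%, the least.

The synchronicity at the transition state is 0.74: it is counted only over the bonds that form or break (H1-S6, H1-C1 and C7-O3), not over those that only change their order, and 1 would mean that all of them have gone through the same share of their change in bond order.

The IAO charges on the named atoms, at B3LYP-D3(BJ)/def2-SVP, in e, again at the reactant end of the path, the transition state and the product end: H1 0.14, 0.17, 0.12; C1 -0.25, -0.26, -0.16; C7 0.09, 0.09, -0.13; O3 -0.29, -0.44, -0.40; C2 0.01, 0.09, 0.14; S6 -0.21, -0.23, -0.04.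

O3 is the oxygen that stands between the ring carbon C7 and the central carbon C2 of the dithiocarbonate group, and among the named atoms O3 has become more negative by 0.15 e on the way to the transition state, more than any other.

Of the whole shift in charge on the named atoms the larger part lies after the transition state.

The Wiberg orders of an atom's own changing bonds, summed at the reactant end of the path, then at the transition state, then at the product end: O3 (C7-O3 and O3-C2): 2.05, 1.79, 1.79, with a value at the transition state that is neither its lowest nor its highest by as much as 0.10.

For the passage of H1 to sulfur and the release of cyclopentene, the calculation gives a 34.9 kcal/mol barrier in electronic energy above the reactant at its lowest located minimum at ωB97M-V/def2-TZVP//B3LYP-D3(BJ)/def2-SVP in the gas phase.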